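`O[C@H]1[C@H](n2c(=O)[nH]c(=O)cc2)O[C@@H]([C@H]1OC)[C@@H](O[C@H]1[O:5][C:6](=C[C@H](O)[C@@H]1O)[C:8](=[O:4])[NH:2][c:3]1c(C)cc(C)c[cH:1]1)C(N)=O`

A: Next to the moving part, C8 carries the carbonyl oxygen O4 and the ring carbon C6, while N2 carries the hydrogen H2 and the aryl carbon C3.

B: Draw it for me.

A: Here it is: `O[C@H]1[C@H](n2c(=O)[nH]c(=O)cc2)O[C@@H]([C@H]1OC)[C@@H](O[C@H]1[O:5][C:6](=C[C@H](O)[C@@H]1O)[C:8](=[O:4])[NH:2][c:3]1c(C)cc(C)c[cH:1]1)C(N)=O`

B: I read C6 as a member of a six-membered ring that holds the ring oxygen O5, a carbon-carbon double bond and two hydroxyl groups. C3 belongs to a benzene ring with one methyl group beside C3 and another opposite it.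

A: Further out, that six-membered ring links through an oxygen to a carbon bearing a primary amide group. That carbon sits on a five-membered ring with a uracil base, a hydroxyl group and a methoxy group.

B: Start and end are drawn alike, with every bond kept. What is the motion, then?

A: The step is a rotation about the bond from carbon to nitrogen of an N-aryl amide.

B: Where do the geometries come from?

A: The neural network potential OrbMol v2 supplied both energies and geometries.

B: The drawing leaves several things open. Which groups flank O4 before and after the turn?

A: The side of O4 is held by C3 in the form it leaves and by H2 in the form it reaches.

B: How do the torsions run?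

A: The torsion O4-C8-N2-H2 goes from about 175° through 67° at the transition state to about 0°. The torsion angle O4-C8-N2-C3 reads -63° at the transition state, against about -20° in the form it leaves and about 145° in the form it reaches.

B: How do the groups on N2 sit at the top?

A: At the transition state both groups on N2 lean toward O4, one on each face of the carbonyl plane.

B: Does the axis stretch, and does N2 leave the plane of its neighbours?

A: C8-N2 is 1.36 Å in the form it leaves, 1.43 Å at the saddle and 1.37 Å in the form it reaches. At the transition state the sum of the three bond angles at N2 comes to about 340°; it is 359° in the form it leaves and 351° in the form it reaches. C8-C6 stays at 1.50 Å throughout.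

B: Does H2 keep its contact with the ring oxygen?

A: The contact H2···O5 goes from 2.1 Å through 3.3 Å at the saddle to 4.3 Å.

B: Do the ring on C6 and the aryl ring stay put?

A: C6-C8 turns as well on the way. The twist about C6-C8 (zero when flat) moves from about 5° through about 10° at the transition state to about 50°. N2-C3 turns as well on the way. The twist about N2-C3 (zero when flat) is about 35° in the form it leaves, about 25° at the saddle point and about 80° in the form it reaches.

B: What does the passage cost?

A: Gas-phase electronic energy is meant, counted from the starting minimum. The path crosses a saddle point 13.0 kcal/mol above the start. The barrier rests on a single initial conformer.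

B: And how do the two ends compare?

A: The end lies 1.7 kcal/mol above the start. The tally also holds 11.3 kcal/mol for the reverse step.

B: Did the calculation take both ways over the top?

A: Just one of the two ways over the top was calculated.

B: What level stands behind these energies?

A: The potential imitates ωB97M-V with def2-TZVPD.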